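In the pyridine `Clc1ccc[n:1]c1` the ring nitrogen N1 is flanked by two ring carbons, and the chlorine stands on the ring carbon next but one to N1. The dioxirane `[CH2:8]1[O:6][O:5]1` is a three-membered ring of O5, O6 and the methylene carbon C8. The step as drawn is `Clc1ccc[n:1]c1.[CH2:8]1[O:6][O:5]1>>Clc1ccc[n+:1]([O-:6])c1.[CH2:8]=[O:5]`. The step drawn here, read from left to right, is an oxidation of a pyridine at nitrogen to its N-oxide by a dioxirane. In the drawing N1-O6 forms, O6-O5 breaks and O6-C8 breaks, so O6 leaves the ring and ends on N1 in `[O-][n+]1cccc(Cl)c1`. O5-C8 rises to a double bond in `C=O`.

The forecaster reasoned that a dioxirane is a very reactive oxygen donor. It reasoned that the oxygen-oxygen bond is feeble and should need little energy before it gives way. The forecaster judged the pyridine lone pair a reasonably good nucleophile. The chlorine would withdraw electron density and lower the nucleophilicity of the nitrogen somewhat. The barrier should then stand slightly above that of a plain pyridine, in the range of oxygen transfers to amines. For the energy of reaction, the forecaster reasoned that the products gain a carbon-oxygen double bond and a strong dative nitrogen-oxygen bond. It reasoned that the reactants give up only a weak oxygen-oxygen bond and one carbon-oxygen single bond. The forecaster concluded that the step should release energy.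

Now the barrier itself. Energies are given in electronic energy at ωB97M-V/def2-TZVP//B3LYP-D3(BJ)/def2-SVP in the gas phase and a barrier is counted from the separated molecules, unless something else is named. For the saddle point of this step the calculation gives a 22.6 kcal/mol barrier in electronic energy above the separated molecules at ωB97M-V/def2-TZVP//B3LYP-D3(BJ)/def2-SVP in the gas phase. The blind forecast of 14.0 kcal/mol for the barrier in electronic energy above the separated molecules at ωB97M-V/def2-TZVP//B3LYP-D3(BJ)/def2-SVP in the gas phase was 8.6 kcal/mol too low. Zero-point energy enters next, with a 22.5 kcal/mol barrier in electronic energy with zero-point energy above the separated molecules at ωB97M-V/def2-TZVP//B3LYP-D3(BJ)/def2-SVP in the gas phase. The enthalpy of activation is the heat content of the transition state minus that of the starting molecules, with zero-point and thermal motion included. Its value here is a 22.5 kcal/mol barrier in enthalpy above the separated molecules at ωB97M-V/def2-TZVP//B3LYP-D3(BJ)/def2-SVP in the gas phase. Passing to free energy brings a 32.9 kcal/mol barrier in free energy (harmonic, 1 atm) above the separated molecules at ωB97M-V/def2-TZVP//B3LYP-D3(BJ)/def2-SVP in the gas phase. The low modes treated after Grimme give a 33.8 kcal/mol barrier in free energy (low modes after Grimme, 1 atm) above the separated molecules at ωB97M-V/def2-TZVP//B3LYP-D3(BJ)/def2-SVP in the gas phase. A change of standard state leads to a 31.0 kcal/mol barrier in free energy (harmonic, 1 M) above the separated molecules at ωB97M-V/def2-TZVP//B3LYP-D3(BJ)/def2-SVP in the gas phase. With both changes in place comes a 31.9 kcal/mol barrier in free energy (low modes after Grimme, 1 M) above the separated molecules at ωB97M-V/def2-TZVP//B3LYP-D3(BJ)/def2-SVP in the gas phase.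

The two partners also form a complex, the minimum at the reactant end of the path, and this offers a second zero. From that complex the climb is a 27.0 kcal/mol barrier in electronic energy above the complex of the two partners at ωB97M-V/def2-TZVP//B3LYP-D3(BJ)/def2-SVP in the gas phase. The same zero yields a 25.4 kcal/mol barrier in enthalpy above the complex of the two partners at ωB97M-V/def2-TZVP//B3LYP-D3(BJ)/def2-SVP in the gas phase. It also yields a 28.0 kcal/mol barrier in free energy (harmonic, 1 M) above the complex of the two partners at ωB97M-V/def2-TZVP//B3LYP-D3(BJ)/def2-SVP in the gas phase.

The step has a -28.8 kcal/mol reaction energy in electronic energy between the minima at the two ends of the path at ωB97M-V/def2-TZVP//B3LYP-D3(BJ)/def2-SVP in the gas phase. The same two ends show a -35.4 kcal/mol reaction energy in electronic energy between the minima at the two ends of the path at B3LYP-D3(BJ)/def2-SVP in the gas phase. The two sides show a -26.1 kcal/mol reaction energy in electronic energy between the separate, relaxed molecules of the two sides at ωB97M-V/def2-TZVP//B3LYP-D3(BJ)/def2-SVP in the gas phase. As to the energy of the whole step, the blind forecast of -58.0 kcal/mol for the reaction energy in electronic energy between the separate, relaxed molecules of the two sides at ωB97M-V/def2-TZVP//B3LYP-D3(BJ)/def2-SVP in the gas phase was 31.9 kcal/mol too low.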